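In the reaction as drawn, `c1ccc([C:9]2=[CH:8][CH2:6][S:7][CH:1]=[CH:2]2)cc1>>c1ccc(/[C:9](=[CH:2]/[CH:1]=[S:7])[CH:8]=[CH2:6])cc1`, a phenyl group stands on C9, and C9 sits in the ring between C8 and C2. The sulfur S7 is bonded to the methylene carbon C6 on one side and to C1 on the other. C6 is also bonded to C8, while C1 and C2 are joined by a double bond, as are C8 and C9. The ring of the reactant holds six atoms, five carbons and one sulfur.

As drawn, from left to right, this step is a six-electron ring opening of a 2H-thiopyran, in which the bond from sulfur to the saturated ring carbon breaks, to an open-chain thiocarbonyl compound with a cis middle double bond.

Read from the two drawings, S7-C6 breaks. S7-C1, C6-C8 and C9-C2 each rise to a double bond, and C8-C9 and C2-C1 each drop to a single bond. The open chain of the product has a methylene end at C6 and a sulfur end at S7, and the phenyl group remains on C9.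

How high is the saddle point between these two structures? From which starting point is that height counted? And how far does the number move when the level or the medium changes?

In what follows, energies are given in electronic energy at ωB97M-V/def2-TZVP//B3LYP-D3(BJ)/def2-SVP in the gas phase and a barrier is counted from the reactant at its lowest located minimum, unless something else is named. The step then has a barrier of 32.5 kcal/mol at ωB97M-V/def2-TZVP//B3LYP-D3(BJ)/def2-SVP in the gas phase, in electronic energy, above the reactant at its lowest located minimum.

The path has a minimum of its own at the reactant end, and a barrier can be counted from there as well. The same saddle point then carries a barrier of 31.9 kcal/mol at ωB97M-V/def2-TZVP//B3LYP-D3(BJ)/def2-SVP in the gas phase, in electronic energy, above the minimum at the reactant end of the path.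

The next question is what other levels make of the same structures. On the geometries optimised at B3LYP-D3(BJ)/def2-SVP, the saddle point's and those of the minima on both sides, the barrier in electronic energy above the reactant at its lowest located minimum in the gas phase comes to 24.5 kcal/mol at B3LYP-D3(BJ)/def2-SVP, 24.8 kcal/mol at B3LYP-D3(BJ)/def2-TZVP, 31.3 kcal/mol at M06-2X/def2-TZVP, 30.3 kcal/mol at ωB97X-D/6-311+G(d,p) and 32.5 kcal/mol at ωB97M-V/def2-TZVP.

Each of these values can be set against the level on which the geometries were optimised. Staying with the functional of the geometries, in electronic energy in the gas phase, the change from B3LYP-D3(BJ)/def2-SVP to B3LYP-D3(BJ)/def2-TZVP//B3LYP-D3(BJ)/def2-SVP moves the barrier, counted from the reactant at its lowest located minimum, by 0.3 kcal/mol: the two values count as about the same. With a new functional and basis set, in electronic energy in the gas phase, the change from B3LYP-D3(BJ)/def2-SVP to M06-2X/def2-TZVP//B3LYP-D3(BJ)/def2-SVP raises the barrier, counted from the reactant at its lowest located minimum, by 6.8 kcal/mol. For a further pair of functional and basis set, in electronic energy in the gas phase, the change from B3LYP-D3(BJ)/def2-SVP to ωB97X-D/6-311+G(d,p)//B3LYP-D3(BJ)/def2-SVP raises the barrier, counted from the reactant at its lowest located minimum, by 5.8 kcal/mol.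

Last comes the medium, at the level of the geometries, in two solvents with two continuum models each. For the first solvent, going from the gas phase to a conductor-like polarizable continuum model of acetonitrile at B3LYP-D3(BJ)/def2-SVP, in electronic energy, moves the barrier, counted from the reactant at its lowest located minimum, by 0.4 kcal/mol: the two values count as about the same; going from the gas phase to the SMD (solvation model based on density) continuum model of acetonitrile at B3LYP-D3(BJ)/def2-SVP, in electronic energy, moves the barrier, counted from the reactant at its lowest located minimum, by 0.3 kcal/mol: the two values count as about the same. For the second solvent, going from the gas phase to a conductor-like polarizable continuum model of toluene at B3LYP-D3(BJ)/def2-SVP, in electronic energy, moves the barrier, counted from the reactant at its lowest located minimum, by 0.2 kcal/mol: the two values count as about the same; going from the gas phase to the SMD (solvation model based on density) continuum model of toluene at B3LYP-D3(BJ)/def2-SVP, in electronic energy, moves the barrier, counted from the reactant at its lowest located minimum, by 0.1 kcal/mol: the two values count as about the same.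

Where does the step lead? The path carries a 21.6 kcal/mol reaction energy at B3LYP-D3(BJ)/def2-SVP in the gas phase, in electronic energy, between the minima at the two ends of the path. The same path carries a 27.8 kcal/mol reaction energy at ωB97M-V/def2-TZVP//B3LYP-D3(BJ)/def2-SVP in the gas phase, in electronic energy, between the minima at the two ends of the path.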